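Start with what the forecaster could see: the structures, the bonds that change, the level and the medium. And what could it not see? Any number from the calculation. You are in the same seat, so take the reaction as drawn: `c12c(cc(c(OC)c2)OC)C(O/C1=C\[c:7]1[cH:4][c:1]([O:3][CH2:8][CH:9]=[CH2:2])c(cc1)N1CCN(CC1)C)=O>>C1=C([C:1](=[O:3])[C@H:4]([CH2:2][CH:9]=[CH2:8])[C:7](/C=C2/c3cc(c(cc3C(=O)O2)OC)OC)=C1)N1CCN(CC1)C`. The reaction is the Claisen rearrangement of an allyl aryl ether.

Read the drawing with me. In the reactant, the ring carbon C1 bears O3, and O3 carries the allyl chain C8, C9, C2. One neighbour of C1 in the ring bears the methylpiperazine nitrogen. The other neighbour is C4, which has one hydrogen, and next to C4 is C7, which bears the alkene of the lactone unit. What changes? C2-C4 forms and C8-O3 breaks. C9-C8 becomes a double bond, and C2-C9 turns into a single bond. O3-C1 turns into a double bond, while C1-C4 and C4-C7 drop to single bonds. In the product, C4 carries both its hydrogen and the allyl group.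

How high should the barrier be? The forecaster reasoned that the main cost would be the lost benzene character of the ring, partly paid at the saddle point. It judged that the substituents would act only slightly. It thought the conjugated group at C7 should spread the partial dienone character and lower the barrier a little. And the two changing bonds? The forecaster expected both to be long at the saddle point. It reasoned that the oxygen would leave as a phenoxy-like unit, and it argued that the ring carbon should resist giving up its benzene character.

Now you can set the calculation beside all that. The origin of geometries and energies is OrbMol v2, a neural network potential. Barriers count from the reactant-side minimum, in gas-phase electronic energy, except where stated.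

So, how high is it? The computation yields a 34.4 kcal/mol barrier. The blind guess of 35.5 kcal/mol for the barrier came out 1.1 kcal/mol too high. And the product? This step carries a 6.0 kcal/mol reaction energy from the first minimum to the last. The path was traced from a single starting conformer.

Turn next to the saddle point itself. The Wiberg bond orders were computed with GFN2-xTB. Around C1 and C4, the saddle point shows C1-C4 with a bond order of 1.22 in the transition structure, C4-C7 with a bond order of 1.19 and O3-C1 with a bond order of 1.42. In the allyl chain it shows C9-C8 with a bond order of 1.48 and C2-C9 with a bond order of 1.44. What about the two bonds that form and break? There you find C2-C4 with a bond order of 0.38 and C8-O3 with a bond order of 0.34.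

Now the lengths, beginning with the bond that breaks. The reactant has C8-O3 measuring 1.44 Å at the path's start, and the saddle point has a C8-O3 separation of 2.02 Å at the transition state. The guess of 2.18 Å for C8-O3 proved 0.16 Å too long. And the bond that forms? The product has a C2-C4 distance of 1.55 Å at the path's end, and the saddle point has C2-C4 of length 2.11 Å at the transition state. The guess of 2.30 Å for C2-C4 was 0.19 Å too long. The potential imitates ωB97M-V/def2-TZVPD. A shift fitted to DFT on similar steps lowered the energy of the saddle point by three tenths of a kcal/mol.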